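I start with what the forecaster could see. It had the two drawn molecules, the list of bonds that change, the level, the medium and the question. It had no number from any calculation. I put myself in the same chair and look at the drawings.

Partner A is `[CH:4]1=[CH:2]C[CH:1]=[CH:6]1`, which bears C1, C2, C4 and C6, and partner B is `CN(C)/[CH:8]=[CH:5]/C#N`, which bears C5 and C8. The whole change, with labels, is `C1[CH:2]=[CH:4][CH:6]=[CH:1]1.CN(C)/[CH:8]=[CH:5]/C#N>>CN(C)[C@@H:8]1[C@H:2]2C[C@H:1]([CH:6]=[CH:4]2)[C@H:5]1C#N`. Partner A is a five-membered ring with two double bonds and one methylene group. In partner B the dimethylamino group stands on C8 and the cyano group stands on C5. C2-C8 forms. C1-C5 forms. C4-C6 rises to a double bond. C2-C4 drops to a single bond, C6-C1 drops to a single bond, and C8-C5 drops to a single bond. At the transition state the reacting atoms make a ring of six, and the path asked about is the exo one.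

Now the forecast, kept brief. The forecaster reasoned that the amino group pushes electrons into the double bond of partner B while the cyano group pulls them out. It reasoned that this should leave C8 as the electron-poor end and C5 as the electron-rich end. The forecaster pictured partner A as electron-rich, so its ends would seek C8. C2-C8 was therefore expected to be the shorter of the two new bonds at the saddle point, and C1-C5 was expected to be the longer one. The forecaster judged that one bond largely made and one hardly started would average out to a central transition state. On the barrier, the forecaster argued that the amino group should dampen what the cyano group does for partner B. It thought that bringing two molecules together would add a further cost in free energy. So the barrier was expected to lie above that of an alkene bearing the cyano group alone.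

I turn to the calculation, geometry first. I take the bond at the amino end. The optimised saddle point has C2-C8 measuring 2.20 Å at the transition state. The forecast of 2.10 Å for C2-C8 was 0.10 Å too short, which counts as a hit. Then the bond at the cyano end. There I find C1-C5 measuring 2.12 Å. For this second distance, the forecast of 2.55 Å for C1-C5 was 0.43 Å too long. The guess that C2-C8 would be the shorter new bond did not hold, and the two lengths lie closer together than forecast. The saddle point itself carries a single imaginary frequency of 483i cm-1. I ask how the motion is shared out: C2-C8 makes up 47% of the stretching of the two forming bonds in the imaginary mode, and C1-C5 makes up 53% of the stretching of the two forming bonds in the imaginary mode.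

Next, how far has the bonding come? One convention before I go on: bond orders are Wiberg bond orders in the IAO basis and charges are IAO charges, at B3LYP-D3(BJ)/def2-SVP. For the amino end, C2-C8 has covered 43% of the way to its product bond order at the transition state. For the cyano end, C1-C5 has covered 47% of the way to its product bond order. As an overall figure, the two forming bonds have made 45% of their change in bond order on average. I also note a synchronicity of 0.96 at the transition state. On where the saddle point lies along the way: the blind forecast that the transition state would be central holds: the saddle point is central.

Only the energy is left. I fix the convention: what follows is free energy (harmonic, 1 atm) at ωB97M-V/def2-TZVP on geometries from B3LYP-D3(BJ)/def2-SVP in the gas phase wherever nothing else is named, with each barrier counted from the separated molecules. I check the product side before the climb. The ring closure comes with a -1.9 kcal/mol reaction energy in free energy (harmonic, 1 atm) between the separate, relaxed molecules of the two sides at ωB97M-V/def2-TZVP//B3LYP-D3(BJ)/def2-SVP in the gas phase. One other functional, for a second look, yields a 38.8 kcal/mol barrier in free energy (harmonic, 1 atm) above the separated molecules at M06-2X/def2-TZVP//B3LYP-D3(BJ)/def2-SVP in the gas phase. The climb that counts here comes out as a 38.7 kcal/mol barrier in free energy (harmonic, 1 atm) above the separated molecules at ωB97M-V/def2-TZVP//B3LYP-D3(BJ)/def2-SVP in the gas phase. The blind forecast of 30.0 kcal/mol for the barrier in free energy (harmonic, 1 atm) above the separated molecules at ωB97M-V/def2-TZVP//B3LYP-D3(BJ)/def2-SVP in the gas phase was 8.7 kcal/mol too low.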